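In the reaction `C/[C:6](=[CH:9]/[C:3](c1ncco1)=[O:7])[O:5][SiH:8](C)C>>C[C:6](/[CH:9]=[C:3](/c1ncco1)[O:7][SiH:8](C)C)=[O:5]` the bond to be made is O7-Si8 and the bond to be broken is O5-Si8. These are the only two bonds that appear or vanish, and they share one atom, Si8, which carries a hydrogen and two methyl groups and keeps all three through the step. The reactant is a silyl enol ether at one end and a ketone at the other. O5 joins silicon to C6; C6 carries a methyl group and is doubly bonded to C9; C9 bears one hydrogen and is singly bonded to C3, the carbonyl carbon, whose oxygen is O7. C3 also bears an oxazole ring, five-membered as drawn, through the ring carbon that lies between its nitrogen and its oxygen. O5 and O7 thus stand at the two ends of a chain of three carbons, C6, C9 and C3, and Si8 starts on one end and finishes on the other. As drawn, C3 and O5 stand on the same side of the double bond between C6 and C9.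

Moving silicon alone does not finish the job: the chain has to reorganise with it. As O5 gives up silicon, C6-O5 rises to a double bond and C9-C6 drops to a single bond. At the other end, as O7 takes up silicon, O7-C3 drops to a single bond and C3-C9 rises to a double bond. The product is therefore a ketone at C6 and a silyl enol ether at C3, and the two ends have exchanged roles. The methyl group on C6 and the oxazole ring on C3 distinguish the ends, so reactant and product are isomers and not one compound. How high is the saddle point between these two minima?

Each number in a solvent rests on single points at the gas-phase geometries, in electronic energy at B3LYP-D3(BJ)/def2-SVP, and is set against the gas phase; the barrier is counted from the minimum at the reactant end of the path; up to 0.5 kcal/mol counts as about the same. The calculation finds a barrier of 7.6 kcal/mol in the gas phase for this transfer of silicon. The conductor-like model lowers the barrier by 0.4 kcal/mol in acetonitrile and lowers it by 0.2 kcal/mol in toluene: both count as about the same as in the gas phase. SMD lowers the barrier by 0.7 kcal/mol in acetonitrile and lowers it by 0.3 kcal/mol in toluene: the second counts as about the same as in the gas phase. For each solvent the two continuum models, the conductor-like one and SMD, give barriers within 0.5 kcal/mol of each other. By charge is meant the IAO charge. The labelled atoms are, as drawn, the silicon Si8, the oxygens O5 and O7 and the carbons C3, C6 and C9: at Si8, O5-Si8 breaks and O7-Si8 forms, and along the chain the bonds C3-C9, C6-O5, O7-C3 and C9-C6 change their order. Signs aside, the labelled atoms bear about as much charge at the transition state as at the reactant end of the path. Take 100 steps computed alike whose labelled atoms bear about as much charge, signs aside, at the transition state: acetonitrile in the conductor-like model lowers the barrier in 46 of them, leaves it about the same in 36 and raises it in 18; this step is among the 36 with about the same barrier; in SMD acetonitrile lowers this step's barrier.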